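Take the reaction as drawn and look at what sits on the two reacting atoms: `C[Si-:7](C)[S@@H+:4]C1(c2ccc(Cl)cc2)CC1>>C[SiH:7](C)[S:4]C1(c2ccc(Cl)cc2)CC1`. Si7 carries two methyl groups, and S4 carries H4 and a ring carbon.

The step drawn here, read from left to right, is a shift of a hydrogen from sulfur to silicon in the Lewis adduct of a silylene with a single thiol molecule, the second half of the insertion into the S-H bond, computed in the gas phase.

What stands on the left? It is one molecule with two formal charges, a minus on Si7 and a plus on S4, and these two atoms are bonded to each other. The two charges cancel, and the molecule is neutral overall. S4 has three partners there: Si7, H4 and the ring carbon. Si7 has three as well: S4 and its two methyl carbons. What is that ring? It is a cyclopropane, with three carbons. The ring carbon on S4 also bears a phenyl ring. Where is the chlorine? It stands para to that attachment.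

What stands on the right? You again have one molecule, now with no formal charge on any atom. Which bonds differ? The Si7-H4 bond is new on the product side, and the S4-H4 bond is gone. Si7 now has four partners: its two methyl carbons, S4 and the former H4. S4 has two: Si7 and the ring carbon.

The geometries come from B3LYP-D3(BJ)/def2-SVP and stay the same at both levels; the comparison is of electronic energies in the gas phase; by reaction energy is meant the difference between the reactant and the product, each at its lowest located minimum. From B3LYP-D3(BJ)/def2-SVP to ωB97M-V/def2-TZVP this step's reaction energy goes from -53.2 kcal/mol to -55.5 kcal/mol: the reaction energy shifts by -2.3 kcal/mol. In this class, with 141 steps counted, the shift has its median at -1.7 kcal/mol; -2.5 kcal/mol to -0.9 kcal/mol holds eight of ten; among those counted, this step lies inside that span. For a further step in this class, its reaction energy at B3LYP-D3(BJ)/def2-SVP less 1.7 kcal/mol stands for the one at ωB97M-V/def2-TZVP, with a margin of 0.8 kcal/mol, that span's farthest reach from its median; that margin is on the change of level alone. This step by the rule: -53.2 kcal/mol less 1.7 kcal/mol comes to -54.9 kcal/mol; the value computed at ωB97M-V/def2-TZVP is -55.5 kcal/mol, a gap of 0.6 kcal/mol, inside the margin; taken over unchanged, the value at B3LYP-D3(BJ)/def2-SVP would lie 2.3 kcal/mol from the one at ωB97M-V/def2-TZVP.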